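Notes on this one, structures as drawn. On the alkene `O=[N+]([O-])/[CH:1]=[CH:6]/C1CC1` the nitro group sits on C1 and the cyclopropyl group on C6; each of these two carbons also bears one hydrogen, and the two groups stand trans across the C1-C6 double bond. The nitro group is attached through its nitrogen, which carries a formal plus charge, with a formal minus on one oxygen. The cyclopropyl group is attached through one carbon of its three-membered ring. The other molecule, `[CH:2]#[N+:3][CH2-:4]`, is a chain of three heavy atoms: C2 bears one hydrogen and is drawn with a triple bond to N3, N3 carries the formal plus charge, and C4 is a methylene end with the formal minus charge. With labels, the reaction is `[CH:2]#[N+:3][CH2-:4].O=[N+]([O-])/[CH:1]=[CH:6]/C1CC1>>O=[N+]([O-])[C@@H:1]1[CH:2]=[N:3][CH2:4][C@H:6]1C1CC1`.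

As drawn, from left to right, this step is a 1,3-dipolar cycloaddition of a nitrile ylide to an alkene.

Two bonds form: C2-C1 and C4-C6. Keep the pairing straight: the hydrogen-bearing end of the chain, C2, bonds to the nitro-bearing carbon, and the methylene end, C4, bonds to the cyclopropyl-bearing carbon. C1-C6 drops to a single bond. N3 is the middle atom of the chain and takes on no new partner. The nitro group and the cyclopropyl ring keep their own bonds as drawn and stay on their carbons.

The product `O=[N+]([O-])[C@@H:1]1[CH:2]=[N:3][CH2:4][C@H:6]1C1CC1` has a new five-membered ring holding one nitrogen, built from C1, C2, N3, C4 and C6. In it, C2 bears one hydrogen and is drawn with a double bond to N3, and the formal charges on N3 and C4 are gone. C1 and C6 are now stereocentres, each drawn with a defined configuration.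

Electronic energies in the gas phase, barriers from the complex of the two partners; both levels on geometries from B3LYP-D3(BJ)/def2-SVP. From the separated molecules this step's barrier at B3LYP-D3(BJ)/def2-SVP reads 0.8 kcal/mol; they first bind to a complex 6.6 kcal/mol below them, and from that complex the barriers here are counted. One caution: in a basis of this size each partner borrows the other's basis functions once the two are close, which lowers the complex and the transition state by a few kcal/mol against the separated molecules (basis-set superposition). 7.4 kcal/mol at B3LYP-D3(BJ)/def2-SVP, 7.7 kcal/mol at B3LYP-D3(BJ)/def2-TZVP: this step's barrier moves by +0.3 kcal/mol between the two. Eight of ten of the 193 steps of its class computed alike show a move between -0.3 kcal/mol and +0.7 kcal/mol, with a median of +0.3 kcal/mol: this step lies inside that span. A small median move, +0.3 kcal/mol: what counts on a next step of this class computed alike is the allowance, 0.6 kcal/mol around the barrier at B3LYP-D3(BJ)/def2-SVP with the median added: it held in eight of ten or more of these steps. For this step the sum is 7.7 kcal/mol and the barrier at B3LYP-D3(BJ)/def2-TZVP 7.7 kcal/mol: 0.0 kcal/mol apart, within the allowance; taken as it is, the barrier at B3LYP-D3(BJ)/def2-SVP misses that at B3LYP-D3(BJ)/def2-TZVP by 0.3 kcal/mol; this step is one of the 193 steps counted.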